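`[RhH2+:1]<-1<-2(<-[OH]C)(<-[CH2:4]=[CH:6]1C[C@H](O)c1ccc(OCCCN3CCCCC3)cc1)<-[P:5](c1ccccc1[P:2]2(C)C)(C)C`

On both sides of the step the same tail hangs from C6: a methylene group, then a carbon bearing a hydroxyl group and a benzene ring, whose para oxygen leads through a propyl chain to the nitrogen of a piperidine ring. A further hydride also stays on Rh1 throughout, and P2 and P5 remain joined through their benzene ring in a chelate. The step is this: `[RhH2+:1]<-1<-2(<-[OH]C)(<-[CH2:4]=[CH:6]1C[C@H](O)c1ccc(OCCCN3CCCCC3)cc1)<-[P:5](c1ccccc1[P:2]2(C)C)(C)C>>[RhH+:1]<-1(<-[P:2](c2ccccc2[P:5]1(C)C)(C)C)(<-[OH]C)[C@H:6](C[C@@H](c1ccc(cc1)OCCCN1CCCCC1)O)[CH3:4]`.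

The neural network potential OrbMol v2 supplied both energies and geometries. In the starting complex Rh1 holds bis(dimethylphosphino)benzene and methanol, and the alkene of C4 and C6 lies side-on at the metal beside H1. What happens here is a hydride shift from a cationic rhodium dihydride to the end carbon of a bound alkene. C4-H1 forms, and Rh1-H1 and Rh1-C4 pass into an agostic contact. C6 keeps its hold on Rh1 and becomes an alkyl carbon with a defined configuration, while C4 becomes the carbon of a methyl group. The system holds one positive charge, with no counterion. One arrangement of the ligands was computed.

The drawing leaves three matters open. Must the alkene turn before the hydrogen can move? At the start the alkene is already lined up with the bond from Rh1 to H1. Does the metal let go of the new methyl group entirely? The drawing leaves it out, but at the end H1 and C4 are still held by Rh1, an agostic contact. How far along is H1 at the saddle? Rh1-H1 measures 1.62 Å at the transition state, against 1.58 Å before the step and 1.82 Å after the step. At the saddle point Rh1-C4 is 2.24 Å; it is 2.27 Å before the step and 2.30 Å after the step. No length is given for C4-H1 at the transition state, where the method is less certain. After the step C4-H1 stands at 1.19 Å.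

The other bonds around the metal take part as well. Along the former alkene, C6-C4 comes to 1.42 Å in the transition state, against 1.37 Å before the step and 1.49 Å after the step, and at the transition state Rh1-C6 is 2.16 Å, after the step 2.07 Å. In the chelate, at the transition state Rh1-P5 measures 2.32 Å; it is 2.36 Å before the step and 2.23 Å after the step, and before the step Rh1-P2 is 2.25 Å, at the saddle point 2.29 Å, after the step 2.35 Å.

OrbMol v2 aims to copy ωB97M-V/def2-TZVPD, and a small network trained at that level on similar steps corrected the electronic energies. The energies of the three points follow from that treatment. Energies are gas-phase electronic energy, measured from the starting form. The forward step faces a barrier that comes to 3.4 kcal/mol. The barrier rests on one initial conformer. The second minimum sits 1.4 kcal/mol below the first, which leaves 4.8 kcal/mol for the reverse step. Zero-point energy is missing from the electronic energies, while a hydrogen moves in this step.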